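`CC(=O)[N:6](O)[CH2:1][CH3:3]`

The amide nitrogen N6 carries a hydroxyl group and an acetyl group, and its third bond runs to C1, the methylene carbon of an ethyl group whose methyl carbon is C3. Of the two hydrogens on C1, one is named H1. The step as drawn is `CC(=O)[N:6](O)[CH2:1][CH3:3]>>[H]/[C-:1]=[N+:6](\O)C(C)=O.[CH4:3]`.

Sorted by what happens to the bonds, this step stands with steps that start from one molecule, from two public data sets, recomputed alike, in which likewise a carbon-hydrogen bond forms, a carbon-carbon bond breaks, a carbon-hydrogen bond breaks and a carbon-nitrogen single bond becomes a double bond. The sorting looks at the changing bonds and at which of them share an atom, at nothing beyond in the molecule; the members hold up to 10 non-hydrogen atoms.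

Which bonds change between the named atoms? H1 moves from C1 to C3: C3-H1 forms and C1-H1 breaks. C1-C3 breaks as well, so the methyl carbon parts from C1 and, with H1 on it, is the methane of the product side.

What is new in the other product? C1-N6 rises to a double bond. C1 now bears one hydrogen and a formal negative charge, and N6 bears a formal positive charge beside its hydroxyl and acetyl groups.

What shape do the reacting atoms take at the saddle point? Three of the four named atoms form a ring there, and the fourth lies outside it.

The geometries come from B3LYP-D3(BJ)/def2-SVP; the barriers, electronic energies in the gas phase, count from the minimum at the reactant end of the path.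

This step's barrier is 83.7 kcal/mol at B3LYP/def2-SVP and 83.8 kcal/mol at B3LYP-D3(BJ)/def2-SVP: it moves by +0.1 kcal/mol. Eight of ten of the 94 steps of its class computed alike show a move between -0.5 kcal/mol and +0.4 kcal/mol, with a median of 0.0 kcal/mol: this step lies inside that span. The class's median move is small, 0.0 kcal/mol, so it is the allowance that counts; what carries over to a next step computed alike is the barrier at B3LYP/def2-SVP plus the class's median, with an allowance of 0.5 kcal/mol, as an estimate of the barrier at B3LYP-D3(BJ)/def2-SVP: eight of ten or more of the counted steps lay inside. Taken as it is, this step's barrier at B3LYP/def2-SVP misses the one at B3LYP-D3(BJ)/def2-SVP by 0.1 kcal/mol; once the median is added the distance is 0.1 kcal/mol (the sum: 83.7 kcal/mol): within the allowance. This step is itself among the 94 steps counted.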